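Which groups sit on the reacting atoms? Three atoms react here, one silicon, one carbon and one oxygen, and the labels in `C[Si:3](C)(C)[C:8](c1cccc(Cl)c1)=[O:7]>>C[Si:3](C)(C)[O:7][C:8]c1cccc(Cl)c1` mark them. Si3 carries three methyl groups, C8 carries a chlorophenyl ring, and O7 is bonded to C8 alone, by a double bond.

As drawn, from left to right, this step is a 1,2-shift of silicon from carbon to oxygen in an acylsilane.

What is the starting molecule? It is `C[Si:3](C)(C)[C:8](=[O:7])c1cccc(Cl)c1`, neutral, with no formal charge on any atom. C8 has three neighbours: Si3, O7 and a carbon of the six-membered benzene ring. Si3 has four carbon neighbours, the three methyl carbons and C8. The chlorine sits on the ring carbon meta to the one that bears C8, and the ring carries no other substituent.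

Which bonds change between the labelled atoms? Si3-C8 breaks. Si3-O7 forms. C8-O7 drops to a single bond. All three bonds lie among Si3, C8 and O7.

What stays as it was? The three methyl groups remain on Si3, the ring remains on C8, and the chlorine remains on its ring carbon. Reactant and product are isomers, with the same atoms on each side.

What is new in the product? `C[Si:3](C)(C)[O:7][C:8]c1cccc(Cl)c1` is a carbene with a new link from silicon to oxygen: O7 now bears Si3 and C8, and C8 bears O7 and the ring, two neighbours as drawn, with a single bond to each.

Both barriers count from the reactant at its lowest located minimum, at B3LYP-D3(BJ)/def2-SVP in the gas phase, with geometries and harmonic frequencies of that level; in this class one molecule passes through the saddle point.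

Vibrations keep half a quantum each even at absolute zero: the zero-point energy; its change on the way to the saddle point goes into the barrier.

35.7 kcal/mol in electronic energy, 34.6 kcal/mol with zero-point energy: a correction of -1.1 kcal/mol.

In the 81 reactions counted for this class the median correction is -0.7 kcal/mol, four in five from -1.1 kcal/mol to -0.4 kcal/mol.

Taking 0.7 kcal/mol off the electronic barrier of each of these reactions gave the one with zero-point energy to within 0.4 kcal/mol in at least four cases in five: the margin to keep.

Here: 35.0 kcal/mol with the median correction, 34.6 kcal/mol by the calculation: 0.4 kcal/mol apart, inside the margin.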